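The first thought on seeing `C[C:9](C)=[N+:1]=[N-:5].FC(F)[C:2]#[CH:4]>>C[C:9]1(C)[N:1]=[N:5][CH:4]=[C:2]1C(F)F` is of a ring of five atoms. The two new bonds that close it are C9-C2 and N5-C4. The step drawn here, read from left to right, is a 1,3-dipolar cycloaddition of a diazo compound to an alkyne. Partner A is `C[C:9](C)=[N+:1]=[N-:5]`, which bears N1, N5 and C9, and partner B is `[CH:4]#[C:2]C(F)F`, which bears C2 and C4.

What do the drawings show before any reasoning starts? C9 carries two methyl groups and stands at one end of the chain of C9, N1 and N5. C2 carries the difluoromethyl group, and C4 carries a hydrogen. In the drawn ring, C9 ends up bonded to both N1 and C2, with its two methyl groups still in place. C4 ends up bonded to N5 and C2. C9-N1 drops to a single bond, and C2-C4 drops to a double bond.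

Where on the path should the transition state lie? The forecaster reasoned that the step would be strongly exothermic. It reasoned that this should push the transition state toward the reactant side. It expected the forming bonds to be long at that point as well. The forecaster concluded that the transition state would be early.

Which forming bond should be the shorter there? The forecaster pictured C9 as a nucleophilic carbon made richer in electrons by its two methyl groups. It expected C9 to attack C2, the alkyne carbon that bears the difluoromethyl group. The strongest orbital interaction should lie in that contact. The forecaster expected C9-C2 to be the more advanced and shorter bond at the saddle point, and N5-C4 should trail it at a greater length.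

How high should the barrier be? The forecaster thought the difluoromethyl group would draw electron density from the triple bond and lower the energy of its acceptor orbital. That should ease the interaction between the filled dipole orbital and the empty alkyne orbital. The two methyl groups on C9 should work the other way and add a little to the barrier. The forecaster concluded with a single figure for the climb from the complex of the two partners.

What kind of saddle point does the calculation find? It has a single imaginary frequency of 393i cm-1. Along the path the bonds change in one stage. Of the stretching of the two forming bonds in the imaginary mode, C9-C2 makes up 57%.

How long are the two forming bonds at that point? The optimised structure has C9-C2 measuring 2.34 Å at the transition state. The forecast of 2.22 Å for C9-C2 proved 0.12 Å too short, which counts as a hit. At the nitrogen end of the ring, the geometry has N5-C4 measuring 2.30 Å. The forecast of 2.50 Å for N5-C4 proved 0.20 Å too long. The finished ring has C9-C2 measuring 1.51 Å at the product end of the path and N5-C4 measuring 1.43 Å.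

How far have the bonds come at the saddle point? Charges are IAO charges and bond orders are Wiberg bond orders in the IAO basis, at B3LYP-D3(BJ)/def2-SVP. The bond order of C9-C2 at the transition state, 0.26, and that of N5-C4, 0.26, are about the same. Among the bonds already present in the partners, the structure has C9-N1 with a bond order of 1.30 at the transition state, C2-C4 with a bond order of 2.56 and N1-N5 with a bond order of 2.29. C9-C2 stands at 26% of its change in bond order, and N5-C4 stands at 22% of its change in bond order. At the transition state, C9-C2 and N5-C4 are about equally far along, with a synchronicity of 0.93 at the transition state. On average the two forming bonds stand at 24% of their change in bond order at the transition state. The blind forecast that the transition state would be early holds: the transition state is early.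

Which way has charge moved by then? Partner A has given up 0.17 e of charge at the transition state, and partner B has taken up 0.17 e of charge at the transition state.

How high is the climb, and what does the ring closure release? Unless something else is named, an energy here is an electronic energy at ωB97X-D/def2-TZVP on geometries from B3LYP-D3(BJ)/def2-SVP in the gas phase and a barrier is counted from the complex of the two partners. The step comes with a reaction energy of -57.8 kcal/mol between the minima at the two ends of the path, in electronic energy at ωB97X-D/def2-TZVP//B3LYP-D3(BJ)/def2-SVP in the gas phase. For the climb, the calculation gives a barrier of 14.1 kcal/mol above the complex of the two partners, in electronic energy at ωB97X-D/def2-TZVP//B3LYP-D3(BJ)/def2-SVP in the gas phase. The blind forecast of 17.0 kcal/mol for the barrier in electronic energy above the complex of the two partners at ωB97X-D/def2-TZVP//B3LYP-D3(BJ)/def2-SVP in the gas phase proved 2.9 kcal/mol too high.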